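How hard is this step, `Cc1ccc(C[S:9]C)cc1.C[CH2:2][Br:3]>>Cc1ccc(C[S@@+:9](C)[CH2:2]C)cc1.[Br-:3]`, and what does its transition state look like?

At first sight the forecaster reasoned that two neutral molecules would become a pair of ions here. That is a good place for us to start as well, with nothing in hand but the drawings, so let us go through what anyone can see there before a single energy comes in. As drawn, from left to right, this step is a bimolecular alkylation of a sulfide by an alkyl halide to a sulfonium salt. Partner A is `C[S:9]Cc1ccc(C)cc1`, which bears S9, and partner B is `C[CH2:2][Br:3]`, which bears C2 and Br3. In partner A, S9 carries a methyl group on one side and a methylene group on the other, and that methylene leads to a benzene ring with a methyl group of its own. In partner B, C2 carries Br3 and a methyl group. Two bonds change in the drawing: S9-C2 forms and C2-Br3 breaks. Br3 leaves as a bromide ion, while S9 ends up with a positive formal charge.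

Now follow the forecaster through those drawings. The forecaster thought the ring would neither help nor hurt the sulfur lone pair, since the methylene should keep the two apart. It thought the methyl group on the ring would stay inert. The forecaster judged that sulfur would be only a moderate nucleophile. It reasoned that the methyl group beside C2 would raise the barrier slightly. The forecaster reasoned that a long, polarizable carbon-bromine bond would break readily, and it expected a good leaving group in bromide. The forecaster argued that a polar continuum would stabilise the transition state strongly. From these points it reasoned toward one figure for the barrier above the complex of the two partners.

The geometry came next in that reasoning. The forecaster pictured C2-Br3 as clearly stretched from its equilibrium length, and it pictured S9-C2 as still elongated against the final sulfonium bond. For each of the two bonds it guessed one length at the saddle point. The forecaster judged that the transition state would be central.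

That is the whole of the reasoning, so now we can lay the calculation beside it, one item at a time. Before any energy, we need one convention: barriers are counted from the complex of the two partners; unless something else is named they are given in electronic energy, in a conductor-like polarizable continuum model of acetonitrile, at B3LYP-D3(BJ)/def2-TZVP//B3LYP-D3(BJ)/ma-def2-SVP (with p functions on hydrogen); the geometries were optimised in that medium too. Then the path itself. Along the path the bonds change in one stage, and the saddle point on it has a single imaginary frequency of 376i cm-1. Looking at the frontier orbitals of the separate molecules, the gap from the HOMO of partner B to the LUMO of partner A at B3LYP-D3(BJ)/ma-def2-SVP (with p functions on hydrogen), 7.1 eV, is larger than the gap from the HOMO of partner A to the LUMO of partner B at B3LYP-D3(BJ)/ma-def2-SVP (with p functions on hydrogen), 5.7 eV.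

Now the height you asked about: the barrier in electronic energy above the complex of the two partners in a conductor-like polarizable continuum model of acetonitrile, always with the saddle point and the minima on both sides as optimised at B3LYP-D3(BJ)/ma-def2-SVP (with p functions on hydrogen), comes to 15.0 kcal/mol at B3LYP-D3(BJ)/ma-def2-SVP (with p functions on hydrogen), 20.5 kcal/mol at M06-2X/def2-TZVP, 17.8 kcal/mol at PBE0-D3(BJ)/def2-TZVP, 20.8 kcal/mol at ωB97M-V/def2-TZVP and 14.9 kcal/mol at B3LYP-D3(BJ)/def2-TZVP. The blind forecast of 22.0 kcal/mol for the barrier in electronic energy above the complex of the two partners at B3LYP-D3(BJ)/def2-TZVP//B3LYP-D3(BJ)/ma-def2-SVP (with p functions on hydrogen) in a conductor-like polarizable continuum model of acetonitrile came out 7.1 kcal/mol too high. For the whole step the calculation arrives at a -12.2 kcal/mol reaction energy in electronic energy between the minima at the two ends of the path at B3LYP-D3(BJ)/def2-TZVP//B3LYP-D3(BJ)/ma-def2-SVP (with p functions on hydrogen) in a conductor-like polarizable continuum model of acetonitrile.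

The look of the transition state is your second question, and the new bond is the place to begin. The optimised structures give S9-C2 at 1.83 Å at the product end of the path and S9-C2 at 2.52 Å at the transition state. The forecast of 2.40 Å for S9-C2 came out 0.12 Å too short, which counts as a hit. The bond that breaks starts out as C2-Br3 at 2.00 Å at the reactant end of the path and comes to C2-Br3 at 2.56 Å at the transition state. The forecast of 2.45 Å for C2-Br3 came out 0.11 Å too short, which counts as a hit.

What does reaching that geometry cost each molecule? The electronic distortion energy of partner A at B3LYP-D3(BJ)/ma-def2-SVP (with p functions on hydrogen) in a conductor-like polarizable continuum model of acetonitrile, 0.2 kcal/mol, is smaller than that of partner B, 21.8 kcal/mol. The computed saddle point also carries an electronic interaction energy of -9.9 kcal/mol between the two distorted partners at the transition state at B3LYP-D3(BJ)/ma-def2-SVP (with p functions on hydrogen) in a conductor-like polarizable continuum model of acetonitrile.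

Last comes the question of how far each bond has travelled, and for that we need a scale. By bond order is meant the Wiberg bond order in the IAO basis, by charge the IAO charge, at B3LYP-D3(BJ)/ma-def2-SVP (with p functions on hydrogen). Take the atom that leaves: the calculation sets -0.16 e on Br3 at the reactant end of the path beside -0.65 e on Br3 at the transition state. For the sulfur the pair is 0.03 e on S9 at the reactant end of the path and 0.25 e on S9 at the transition state. For the carbon between them it is -0.23 e on C2 at the reactant end of the path and -0.11 e on C2 at the transition state. The bonds themselves show S9-C2 with a bond order of 0.37 and C2-Br3 with a bond order of 0.43. S9-C2 stands at 39% of its change in bond order, and C2-Br3 stands at 55% of its change in bond order. On average the two forming and breaking bonds stand at 47% of their change in bond order. The blind forecast that the transition state would be central holds: the saddle point is central.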